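Notes on one step, starting with what the forecaster had to go on. It could see the drawn reaction, `C[C:8]#[N+:1][CH2-:5].COC[CH:4]=[C:2](C)C>>COC[C@H:4]1[C:8](C)=[N:1][CH2:5][C:2]1(C)C`, along with the bonds that change, the level, the medium and what was asked. Every computed number stayed hidden from it.

The step drawn here, read from left to right, is a 1,3-dipolar cycloaddition of a nitrile ylide to an alkene.

Partner A is `[CH2-:5][N+:1]#[C:8]C`, which bears N1, C5 and C8, and partner B is `COC[CH:4]=[C:2](C)C`, which bears C2 and C4.

Reading the drawing: C8 bears a methyl group, C5 is a methylene end, and N1 stands between them. C4 bears the methoxymethyl group and one hydrogen, and C2 bears two methyl groups. Two bonds form, C8-C4 and C5-C2, while C4-C2 drops to a single bond and N1-C8 drops from a triple to a double bond. The product is a five-membered ring.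

From this the forecaster would have to guess a barrier, two lengths and the position of the transition state. The forecaster reasoned that partner A should be a strongly nucleophilic dipole with a high-lying occupied orbital. It thought partner B electron-rich and so a poor orbital match for that dipole. It expected a further cost from bringing C5 up to C2 with its two methyl groups. The forecaster concluded that these two things would raise the barrier and that the reactive dipole would keep it accessible. The forecaster reasoned that C4 with its single substituent would be the easier carbon to reach. It expected C8-C4 to be the more advanced bond at the transition state and C5-C2 to trail it at a longer distance. The forecaster reasoned that closing a five-membered ring from a high-energy dipole would release a great deal of energy. It concluded that the transition state should come early, with both forming bonds still long.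

Now the calculation, ground rules to begin with. The setting, unless another is named: electronic energy, ωB97M-V/def2-TZVP//B3LYP-D3(BJ)/def2-SVP, the gas phase, with a barrier measured from the separated molecules.

The climb comes in two figures, and the one on the geometry functional is a barrier of 5.4 kcal/mol at B3LYP-D3(BJ)/def2-SVP in the gas phase, in electronic energy, above the separated molecules. The figure to hold on to is a barrier of 9.5 kcal/mol at ωB97M-V/def2-TZVP//B3LYP-D3(BJ)/def2-SVP in the gas phase, in electronic energy, above the separated molecules. The blind forecast of 19.0 kcal/mol for the barrier in electronic energy above the separated molecules at ωB97M-V/def2-TZVP//B3LYP-D3(BJ)/def2-SVP in the gas phase was 9.5 kcal/mol too high.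

Over the whole step the calculation has a -77.2 kcal/mol reaction energy at ωB97M-V/def2-TZVP//B3LYP-D3(BJ)/def2-SVP in the gas phase, in electronic energy, between the separate, relaxed molecules of the two sides.

Next, what it costs each partner to reach the saddle point. The electronic distortion energy of partner A at B3LYP-D3(BJ)/def2-SVP in the gas phase, 11.1 kcal/mol, is larger than that of partner B, 8.9 kcal/mol. Against that distortion stands an electronic interaction energy of -14.5 kcal/mol between the two distorted partners at the transition state at B3LYP-D3(BJ)/def2-SVP in the gas phase. On the frontier orbitals, the gap from the HOMO of partner A to the LUMO of partner B at B3LYP-D3(BJ)/def2-SVP, 5.6 eV, is smaller than the gap from the HOMO of partner B to the LUMO of partner A at B3LYP-D3(BJ)/def2-SVP, 6.5 eV.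

Now the geometry of the saddle point, one new bond at a time. The optimised structure has a C8-C4 distance of 2.42 Å at the transition state. The forecast of 2.20 Å for C8-C4 was 0.22 Å too short. The partner bond comes in with a C5-C2 distance of 2.52 Å. The forecast of 2.45 Å for C5-C2 was 0.07 Å too short, which counts as a hit. For scale, the finished ring has a C8-C4 distance of 1.53 Å at the product end of the path and a C5-C2 distance of 1.56 Å.

Then electrons, and a note on definitions: the charges are IAO charges and the bond orders are of Wiberg's kind, in the IAO basis, at B3LYP-D3(BJ)/def2-SVP. On the carbon ends of partner A, the calculation pairs -0.05 e on C8 at the reactant end of the path with 0.07 e on C8 at the transition state. The methylene end pairs -0.31 e on C5 at the reactant end of the path with -0.27 e on C5 at the transition state. Between the molecules, partner A has given up 0.11 e of charge at the transition state, and partner B has taken up 0.11 e of charge at the transition state.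

The forming bonds show a bond order of 0.23 for C8-C4 at the transition state and a bond order of 0.22 for C5-C2. The bonds already present show a bond order of 1.62 for C4-C2 and a bond order of 1.42 for C5-N1. At the transition state, C8-C4 and C5-C2 are about equally far along. The two forming bonds have made 23% of their change in bond order on average at the transition state. The path runs in one stage.

As to where the saddle point sits on the path, the blind forecast that the transition state would be early holds: this is an early transition state.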